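Which bonds form and break when this cobalt hydride turns into an alkyl? Here is the step: `[CoH:4]<-1(<-[C-]#[O+])(<-[P:1](C)(C)C)(<-[C-]#[O+])<-[CH:2](CSc2nnc(o2)-c2cc(N=C=S)ccc2)=[CH2:3]1>>[Co:4](<-[C-]#[O+])(<-[C-]#[O+])([C@@H:2]([CH3:3])CSc1nnc(o1)-c1cccc(c1)N=C=S)<-[P:1](C)(C)C`. C3-H4 forms while Co4-H4 and Co4-C3 turn into an agostic contact. What happens here is a hydride shift from cobalt to the end carbon of a bound alkene. The ligands of Co4 at the start include trimethylphosphine and two carbon monoxide ligands, and C2 carries a thioether side chain that ends in an aryl oxadiazole with an isothiocyanate group. The origin of the structures and energies is the neural network potential OrbMol v2; OrbMol v2 imitates ωB97M-V/def2-TZVPD, and a small network taught at that level on similar steps corrected both geometries and energies. All three points were computed as singlets.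

The forecaster saw the drawing, the kind of step, the method and a note on the starting form, but no number. The forecaster read the start as a saturated complex with H4 and P1 on the axis and the alkene in the equatorial plane beside the carbonyls. It reasoned that the alkene, out of line with Co4-H4, had to turn as H4 bent off the axis, and that this turning, cheap alone, added to the barrier by combining with the hydride migration. It judged that the strong donor P1 opposite H4 weakened Co4-H4 and made the hydrogen more hydridic, while stronger back-donation held the alkene more firmly. It expected the side chain on C2 to add crowding, with hydrogen delivery to C3 leaving the metal on the more hindered carbon, and it settled on a moderate barrier. It reasoned that the branched alkyl lost a coordination site and was only partly rescued by an agostic contact from the new methyl group or by weak contact from the sulfur, and it expected the energy change to be near thermoneutral to slightly uphill. The forecaster took such a low barrier and small energy change as signs of an early saddle, with Co4-H4 only slightly stretched and C3-H4 still long.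

What did the calculation find? The zero is the starting minimum, in gas-phase electronic energy. The step costs an 8.9 kcal/mol barrier. A single initial conformer lies behind the barrier. That leaves 7.2 kcal/mol for the reverse step, and the second minimum sits 1.7 kcal/mol above the first. The guess of 12.5 kcal/mol for the barrier came out 3.6 kcal/mol too high. The guess for end minus start, 3.0 kcal/mol, ended up 1.3 kcal/mol too high.

Now the geometry. The alkene starts turned across the bond from Co4 to H4 and must line up on the way. At the start P1 stands opposite H4 on Co4, and at the end it stands beside H4. The angle C2-Co4-H4 is 88° at the top, and at the top the angle Co4-H4-C3 comes to 85°. C3-H4 is 1.62 Å at the top and 1.16 Å at the finish. The guess for C3-H4 in the transition state, 1.70 Å, came out 0.08 Å too long. At the top Co4-H4 stands at 1.49 Å; it is 1.46 Å at the outset and 1.77 Å at the finish. On Co4-H4 in the transition state the forecaster named 1.53 Å, which is 0.04 Å too long. Co4-C3 is 2.10 Å at the top, against 2.05 Å at the outset and 2.22 Å at the finish. At the top C2-C3 stands at 1.41 Å; it is 1.40 Å at the outset and 1.50 Å at the finish. At the top Co4-C2 is 2.05 Å, at the finish 1.95 Å. Co4-P1 comes to 2.18 Å at the top, against 2.22 Å at the outset and 2.20 Å at the finish. The drawing omits it, but at the end H4 and C3 are still held by Co4, an agostic contact.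

Keep the limits in mind as well. Zero-point energy is left out of the electronic energies, and a hydrogen moves in this step. One arrangement of the ligands was computed, and no other reactive group of the molecule was tried. Just this step of the cycle was computed. Which carbon ends on cobalt was set by the drawing and not found by the calculation.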